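Take the step as drawn, `CCOC(=O)[C:7]#[C:5][C@@H:2](C)[O:6][CH:3]=[CH2:4]>>CCOC(=O)[C:7]([CH2:4][CH:3]=[O:6])=[C:5]=[CH:2]C`, and read the groups first. C2 carries a methyl group and a hydrogen, and it is bonded to O6 and to the alkyne carbon C5. C7, the far end of the triple bond, carries the ethyl ester group. O6 bears a vinyl group, with C3 next to the oxygen and C4 as its methylene end.

What must change? C4-C7 forms and O6-C2 breaks. C3-O6 rises to a double bond, C4-C3 drops to a single bond, C5-C7 drops to a double bond and C2-C5 rises to a double bond, so the product has an aldehyde at C3 and an allene running over C2, C5 and C7. At the transition state the reacting atoms form a ring of six atoms.

The step drawn here, read from left to right, is a propargyl Claisen-type [3,3]-sigmatropic rearrangement to an allene.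

In the computed transition state, the group on the carbon losing its bond to oxygen is pseudo-equatorial: seen along the breaking bond, it lies farther than that carbon's hydrogen from the carbon beyond the oxygen; the pseudo-axial arrangement was not computed, so this barrier is that of the pseudo-equatorial arrangement alone and is not shown to be the reaction's lowest.

Before any number, how high should the climb be? The forecaster reasoned that the linear alkyne would have to bend to reach C4. It thought that the developing allene would add to the cost. The forecaster mistakenly argued that the ester group would make C7 a good acceptor for C4, though the alkyne carbon that the ester makes electrophilic is C5. It pictured a transition state with some polarized character that the vinyl ether would support. It reasoned that the methyl group on C2 would slightly weaken the breaking carbon-oxygen bond. The forecaster concluded that these helps should bring the barrier under that of the parent allyl vinyl ether.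

And the overall energy? One would expect that turning the enol ether into an aldehyde should pay strongly. The forecaster thought the allene would eat into that gain, and that conjugation with the ester would give part of it back. It judged that the step should run clearly downhill.

Time for the calculation. Barriers are counted from the reactant at its lowest located minimum; unless something else is named they are given in electronic energy, in the gas phase, at ωB97M-V/def2-TZVP//B3LYP-D3(BJ)/def2-SVP.

The calculation gives a 30.6 kcal/mol barrier in electronic energy above the reactant at its lowest located minimum at ωB97M-V/def2-TZVP//B3LYP-D3(BJ)/def2-SVP in the gas phase. The blind forecast of 27.0 kcal/mol for the barrier in electronic energy above the reactant at its lowest located minimum at ωB97M-V/def2-TZVP//B3LYP-D3(BJ)/def2-SVP in the gas phase lies 3.6 kcal/mol under the calculated value.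

Now walk through the kinds of energy, starting from that bare electronic figure. The first correction brings a 29.0 kcal/mol barrier in electronic energy with zero-point energy above the reactant at its lowest located minimum at ωB97M-V/def2-TZVP//B3LYP-D3(BJ)/def2-SVP in the gas phase.

What is an enthalpy of activation? It is the heat content of the transition state minus that of the reactant, with zero-point and thermal motion included. Next comes a 28.7 kcal/mol barrier in enthalpy above the reactant at its lowest located minimum at ωB97M-V/def2-TZVP//B3LYP-D3(BJ)/def2-SVP in the gas phase.

The step after that takes you to a 30.1 kcal/mol barrier in free energy (harmonic, 1 atm) above the reactant at its lowest located minimum at ωB97M-V/def2-TZVP//B3LYP-D3(BJ)/def2-SVP in the gas phase. Going from electronic energy to free energy (harmonic, 1 atm) at B3LYP-D3(BJ)/def2-SVP in the gas phase moves the barrier, counted from the reactant at its lowest located minimum, by 0.5 kcal/mol, which counts as about the same. With the low modes handled differently, you get a 29.7 kcal/mol barrier in free energy (low modes after Grimme, 1 atm) above the reactant at its lowest located minimum at ωB97M-V/def2-TZVP//B3LYP-D3(BJ)/def2-SVP in the gas phase. The standard state comes last, with a 30.1 kcal/mol barrier in free energy (harmonic, 1 M) above the reactant at its lowest located minimum at ωB97M-V/def2-TZVP//B3LYP-D3(BJ)/def2-SVP in the gas phase and a 29.7 kcal/mol barrier in free energy (low modes after Grimme, 1 M) above the reactant at its lowest located minimum at ωB97M-V/def2-TZVP//B3LYP-D3(BJ)/def2-SVP in the gas phase.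

Where does the count start? Every figure so far starts from the zero named at the outset, and the path has a starting point of its own. From that end you find a 29.0 kcal/mol barrier in electronic energy above the minimum at the reactant end of the path at ωB97M-V/def2-TZVP//B3LYP-D3(BJ)/def2-SVP in the gas phase.

Where does the step lead?

The step delivers a reaction energy of -26.6 kcal/mol in electronic energy between the minima at the two ends of the path at B3LYP-D3(BJ)/def2-SVP in the gas phase.

It also carries a reaction energy of -24.9 kcal/mol in electronic energy between the minima at the two ends of the path at ωB97M-V/def2-TZVP//B3LYP-D3(BJ)/def2-SVP in the gas phase.

It further shows a reaction energy of -25.5 kcal/mol in electronic energy between the separate, relaxed molecules of the two sides at ωB97M-V/def2-TZVP//B3LYP-D3(BJ)/def2-SVP in the gas phase.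

The blind forecast of -16.0 kcal/mol for the reaction energy in electronic energy between the separate, relaxed molecules of the two sides at ωB97M-V/def2-TZVP//B3LYP-D3(BJ)/def2-SVP in the gas phase lies 9.5 kcal/mol over the calculated value.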